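In the reaction `C[CH:5]=[N+:1]=[N-:2].CC(=O)[C:6]#[CH:7]>>CC(=O)[C:6]1=[CH:7][C@@H:5](C)[N:1]=[N:2]1`, C5 of the diazo compound carries a methyl group and one hydrogen, C6 of the alkyne carries an acetyl group, and C7 carries one hydrogen. The step drawn here, read from left to right, is a 1,3-dipolar cycloaddition of a diazo compound to an alkyne.

The first reactant, `C[CH:5]=[N+:1]=[N-:2]`, is diazoethane. It contains a chain of three atoms, C5, N1 and N2, joined by two double bonds as drawn; N1 bears the formal positive charge and N2 the formal negative charge. The methyl group stands on C5, at the other end of the chain from N2. The second reactant, `CC(=O)[C:6]#[CH:7]`, is a terminal alkyne: C6 and C7 are joined by a triple bond, C7 is the end of the chain, and the carbonyl carbon of the acetyl group is bonded directly to C6.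

Two bonds form, and each joins one end of the three-atom chain to one end of the triple bond. C5-C7 forms, linking the methyl-bearing carbon to the hydrogen-bearing alkyne carbon. N2-C6 forms, linking the negatively charged nitrogen as drawn to the acetyl-bearing alkyne carbon. C5-N1 drops to a single bond. C7-C6 is drawn as a triple bond in the reactant and as a double bond in the product. N1-N2 is drawn as a double bond on both sides. At the saddle point the reacting atoms form a ring of five atoms.

The product, `CC(=O)[C:6]1=[CH:7][C@@H:5](C)[N:1]=[N:2]1`, holds a new ring closed by C5-C7 and N2-C6. It bears no formal charges, and C5 is a stereocentre carrying the methyl group, one hydrogen, N1 and C7.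

B3LYP-D3(BJ)/def2-SVP, gas phase, for energies, geometries and harmonic frequencies alike; in this class two molecules meet at the saddle point, and both barriers count from the separated molecules. Added here is the change in zero-point energy, the energy that a molecule's vibrations keep even at absolute zero. This reaction's barrier: 4.4 kcal/mol in electronic energy, 5.7 kcal/mol with zero-point energy; the correction is +1.3 kcal/mol. Four in five of 227 counted reactions of the class show a correction from +0.5 kcal/mol to +1.2 kcal/mol, median +0.8 kcal/mol. A margin of 0.4 kcal/mol around the electronic barrier plus 0.8 kcal/mol took in at least four in five of these reactions: keep it for a further reaction. For this reaction the sum is 5.2 kcal/mol, the computed barrier 5.7 kcal/mol: a gap of 0.5 kcal/mol, outside the margin.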